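`C[B@H-:1](c1ccc(Cl)cc1)[N+:5](C)=[CH2:8]`

I start at B1. It carries a methyl group, a chlorophenyl group and the hydrogen H1. Its neighbour N5 carries a methyl group and the methylene end C8, drawn with a double bond. I write the step down: `C[B@H-:1](c1ccc(Cl)cc1)[N+:5](C)=[CH2:8]>>C[B:1](c1ccc(Cl)cc1)[N:5](C)[CH3:8]`.

H1 is bonded to B1 on the left and to C8 on the right. I fix the bonds now. H1-C8 forms. B1-H1 breaks. C8-N5 drops to a single bond. I check the formal charges too: minus on B1, plus on N5, and none in the product as drawn.

As drawn, from left to right, this step is a hydride shift from boron to carbon in the Lewis adduct of a borane and an imine. The step starts from the Lewis adduct of the borane and the imine, and the B-N bond stays; the saddle point and the path are computed here for that adduct alone, in the gas phase.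

I take the structures as they stand at B3LYP-D3(BJ)/def2-SVP. The saddle point and the minima on both sides are optimised there. Every other level is a single point on those structures. How high is the barrier at each level? How far does the number differ from one level to the next? And what does each level give for the reaction energy?

I settle the convention now. Unless the sentence names something else, read every energy as electronic energy at B3LYP-D3(BJ)/def2-SVP in the gas phase and every barrier as measured from the reactant at its lowest located minimum. At the geometry's own level, the calculation gives the step a 30.2 kcal/mol barrier at B3LYP-D3(BJ)/def2-SVP in the gas phase, in electronic energy, above the reactant at its lowest located minimum. I keep the structures and turn to the second basis set. That single point yields a 30.5 kcal/mol barrier at B3LYP-D3(BJ)/def2-TZVP//B3LYP-D3(BJ)/def2-SVP in the gas phase, in electronic energy, above the reactant at its lowest located minimum. Next I turn to the second functional, again on those structures. This single point brings a 30.0 kcal/mol barrier at ωB97X-D/def2-SVP//B3LYP-D3(BJ)/def2-SVP in the gas phase, in electronic energy, above the reactant at its lowest located minimum.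

Now the product end of the path. I take the levels in the same order. The geometry's own level has a -32.1 kcal/mol reaction energy at B3LYP-D3(BJ)/def2-SVP in the gas phase, in electronic energy, between the reactant and the product, each at its lowest located minimum. The second basis set gives a -30.9 kcal/mol reaction energy at B3LYP-D3(BJ)/def2-TZVP//B3LYP-D3(BJ)/def2-SVP in the gas phase, in electronic energy, between the reactant and the product, each at its lowest located minimum. The second functional comes with a -34.0 kcal/mol reaction energy at ωB97X-D/def2-SVP//B3LYP-D3(BJ)/def2-SVP in the gas phase, in electronic energy, between the reactant and the product, each at its lowest located minimum.

I go back to the barrier. How far does each single point stand from the geometry's own level? I take the basis set now. With B3LYP-D3(BJ)/def2-SVP as the reference, B3LYP-D3(BJ)/def2-TZVP//B3LYP-D3(BJ)/def2-SVP moves the barrier, counted from the reactant at its lowest located minimum, by no more than 0.3 kcal/mol, in electronic energy in the gas phase: the two values count as about the same. I finish with the functional. With B3LYP-D3(BJ)/def2-SVP as the reference, ωB97X-D/def2-SVP//B3LYP-D3(BJ)/def2-SVP moves the barrier, counted from the reactant at its lowest located minimum, by no more than 0.2 kcal/mol, in electronic energy in the gas phase: the two values count as about the same.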